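Notes to self on the chlorinated cyclic diene plus the fluorinated enal. What the forecaster could see: the two drawn reactants, the product, the bonds that change, and the level and medium that were asked for. What it could not see: any length, bond order or energy from the calculation.

The structures come before anything else. The whole step is `Cl[C:9]1=[CH:3]C[CH:2]=[CH:6]1.O=C[C:5](F)=[CH2:1]>>O=C[C@@:5]1(F)[C@H:2]2C[C@H:3]([C:9](Cl)=[CH:6]2)[CH2:1]1`. For naming, partner A is `Cl[C:9]1=[CH:3]C[CH:2]=[CH:6]1`, which bears C2, C3, C6 and C9, and partner B is `[CH2:1]=[C:5](F)C=O`, which bears C1 and C5. In partner A the chlorine stands on C9, and C3 and C2 are the two ends of the diene, joined through C9 and C6 on one side and through the ring methylene on the other. In partner B, C1 is a bare methylene end, while C5 carries both the fluorine and the aldehyde group. C3-C1 forms and C2-C5 forms, so a second ring closes onto the five-membered ring of partner A. C9-C6 rises to a double bond, while C3-C9, C2-C6 and C1-C5 drop to single bonds. The reacting atoms make a ring of six atoms at the transition state, in the exo arrangement, with the aldehyde carbonyl group s-cis to the C1-C5 double bond.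

Now the forecast, kept short. The forecaster reasoned that the aldehyde group pulls electron density out of the alkene and leaves C1 as the end that is easier to attack. It thought that the fluorine on C5 polarizes the double bond, so that bonding to C5 should come along slowly. The forecaster expected C3-C1 to be the tighter contact at the saddle point and C2-C5 to be still long. The chlorine on C9 was thought to lower the reactivity of the diene a little. For the barrier, the forecaster argued that joining two molecules into one should add an entropic cost on top of the electronic climb. It pictured both new bonds as still beyond their final lengths and the diene as hardly distorted, so it expected an early transition state.

Then the calculation, geometry before energy. The optimised saddle point has C3-C1 at 2.01 Å at the transition state, against C3-C1 at 1.56 Å at the product end of the path. On this contact, the blind forecast of 2.15 Å for C3-C1 at the transition state is 0.14 Å longer than the calculated value and counts as a hit. The other new bond comes out as C2-C5 at 2.64 Å, and the path ends with C2-C5 at 1.58 Å at the product end of the path. The blind forecast of 2.45 Å for C2-C5 at the transition state is 0.19 Å shorter than the calculated value.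

A definition I need before going on: by bond order is meant the Wiberg bond order in the IAO basis, by charge the IAO charge, at B3LYP-D3(BJ)/def2-SVP. How far has each bond come? For the methylene end, C3-C1 stands at 49% of its change in bond order at the transition state. For the substituted end, C2-C5 stands at 18% of its change in bond order. Averaged, the two forming bonds have made 34% of their change in bond order on average. As to where the saddle point sits on the path, the blind forecast that the transition state would be early holds: the transition state is early.

Energies come next. The convention goes here: barriers are counted from the separated molecules; unless something else is named they are given in free energy (harmonic, 1 atm), in the gas phase, at ωB97M-V/def2-TZVP//B3LYP-D3(BJ)/def2-SVP. Splitting the electronic climb into its parts, I find 12.8 kcal/mol of electronic energy to distort partner A into its transition-state shape at B3LYP-D3(BJ)/def2-SVP in the gas phase. Beside it the calculation has 9.0 kcal/mol of electronic energy to distort partner B into its transition-state shape at B3LYP-D3(BJ)/def2-SVP in the gas phase. Set against these stands an electronic interaction energy of -18.4 kcal/mol between the two distorted partners at the transition state at B3LYP-D3(BJ)/def2-SVP in the gas phase. The step ends at a reaction energy in free energy (harmonic, 1 atm) between the separate, relaxed molecules of the two sides at ωB97M-V/def2-TZVP//B3LYP-D3(BJ)/def2-SVP in the gas phase that comes to -14.5 kcal/mol. The number that was asked for is a barrier of 26.5 kcal/mol in free energy (harmonic, 1 atm) above the separated molecules at ωB97M-V/def2-TZVP//B3LYP-D3(BJ)/def2-SVP in the gas phase. Regarding that height, the blind forecast of 24.0 kcal/mol for the barrier in free energy (harmonic, 1 atm) above the separated molecules at ωB97M-V/def2-TZVP//B3LYP-D3(BJ)/def2-SVP in the gas phase lies 2.5 kcal/mol under the calculated value.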